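What has to happen to the bonds in `O=[C:2]1[CH2:9][CH:7]=[CH:1][C@H:3](c2ccccn2)[O:4]1>>O=[C:2]=[O:4].c1ccc(/[CH:3]=[CH:1]/[CH:7]=[CH2:9])nc1`, and how far along its path does the saddle point of this step lie?

Start with the bonds that have to be broken and the ones that have to be made. C9-C2 breaks and C3-O4 breaks: these are the two ring bonds that are lost. No bond forms between atoms that were unbonded in the reactant. What gets made are double bonds in links that already exist: C9-C7 rises to a double bond, C1-C3 rises to a double bond, and O4-C2 rises to a double bond. C7-C1 drops to a single bond.

Now look at the molecules that carry these changes. The reactant `O=[C:2]1[CH2:9][CH:7]=[CH:1][C@H:3](c2ccccn2)[O:4]1` is a six-membered ring of C2, C9, C7, C1, C3 and O4. The products are carbon dioxide, `O=C=O`, and the diene `C=C/C=C/c1ccccn1`. The step drawn here, read from left to right, is a retro-hetero-Diels-Alder loss of carbon dioxide from a 3,6-dihydro-2-pyranone to a diene.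

Let us walk round the ring. C2 is the carbonyl carbon: it carries a doubly bonded oxygen outside the ring, and it is bonded to the ring oxygen O4 and to the methylene carbon C9. C9 carries two hydrogens and is joined to C7. C7 and C1 are the two carbons of the ring's double bond, each with one hydrogen. C3 is a stereocentre: it bears one hydrogen and a pyridine ring, attached through the carbon next to the pyridine nitrogen, and it is bonded to C1 and O4.

Next, see where each atom goes. Carbon dioxide leaves with C2 at its centre, and its two oxygens are O4 and the carbonyl oxygen, each doubly bonded to C2. The four carbons left behind make a chain, C3, C1, C7, C9. C9 becomes the methylene end of the diene, and C3 stands at the other end, still bearing its hydrogen and the pyridine ring. The stereocentre at C3 is gone in the product, and the C1-C3 double bond is drawn trans. The pyridine ring is drawn the same on both sides, and its atoms carry no labels. So the reacting atoms bear hydrogens at C9, C7 and C1, the carbonyl oxygen at C2, and the pyridine ring at C3.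

Energies are electronic, at B3LYP-D3(BJ)/def2-SVP in the gas phase, counted from the minimum at the reactant end of the path; how far a bond has come means the share made of its change in Wiberg bond order between the path's two ends. 33.0 kcal/mol is the barrier, -4.4 kcal/mol the reaction energy. The saddle point in numbers: C9-C2 1.72 Å (bond order 0.67) and C3-O4 2.22 Å (bond order 0.26). On the mean the two breaking bonds have come 52% of their way at the saddle point; the 409 steps of its class computed alike show a median of 53%, eight of ten between 50% and 56%: this step lies inside that span. Halved at the median of their reaction energies, -0.4 kcal/mol, these steps show a median of 53% at the saddle points of the half with the lower reaction energies and of 54% in the other half: within a point of each other: in this class the two halves do not part; this step is of the half with the lower reaction energies. Three classes computed alike, in the order of their median reaction energies, each with that median and with the median of how far the bonds have come at its saddle points: a 1,3-dipolar cycloaddition of a nitrile oxide to an alkene, 1,461 steps: -34.6 kcal/mol, 26%; a transfer of two hydrogens from an amine borane to an imine, 36 steps: -19.1 kcal/mol, 38%; this step's class, 409 steps: -0.4 kcal/mol, 53%. Over the steps of this step's class the bond in C9-C2's place is the further along at the saddle point in 0 of every 100, the one in C3-O4's place in 100; in 0 the two are level or no call can be made; in this step C3-O4 is the further along. Within 3 points of the median of this step's class: there lie eight of ten or more of its steps, and so much a next step of the class has to allow for. B3LYP-D3(BJ)/def2-SVP puts this step's barrier too low: on the same geometries ωB97M-V/def2-TZVP gives 40.3 kcal/mol. At ωB97M-V/def2-TZVP the median reaction energy for the 1,3-dipolar cycloaddition of a nitrile oxide to an alkene would be about -45 kcal/mol in place of -34.6 kcal/mol.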